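Which bonds have to be made and broken in `C/[N+:6]([CH2-:4])=[CH:3]\C#N.C[C:5]#[C:9]C=O>>C[N:6]1[CH2:4][C:9](C=O)=[C:5](C)[C@H:3]1C#N`, and what stands at each reacting atom?

The step drawn here, read from left to right, is a 1,3-dipolar cycloaddition of an azomethine ylide to an alkyne.

Two bonds have to be made, C3-C5 and C4-C9, and no atom leaves its partner, so no bond is gone outright. The ylide is the left-hand molecule: a nitrogen, N6, with a formal positive charge, carrying a methyl group, a double bond to C3 and a single bond to C4. C4 is a methylene end with the formal negative charge, and C3 bears one hydrogen and a cyano group. The alkyne has a triple bond between C5 and C9; C5 bears a methyl group and C9 an aldehyde group. On the product side these atoms make one five-membered ring, running N6, C4, C9, C5, C3 and back to N6. C5-C9 is drawn there as a double bond. The link from N6 to C3 is drawn single, and the product carries no formal charge. C3 is now a stereocentre, drawn with one defined configuration.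

Each reaction energy is taken between the separate, relaxed molecules of the two sides; the geometries come from B3LYP-D3(BJ)/def2-SVP and stay the same at both levels; the comparison is of electronic energies in the gas phase. From M06-2X/def2-TZVP to ωB97M-V/def2-TZVP this step's reaction energy goes from -74.6 kcal/mol to -80.3 kcal/mol, a shift of -5.7 kcal/mol. In this class, with 482 steps counted, the shift has a median of -5.5 kcal/mol, eight of ten from -6.7 kcal/mol to -4.3 kcal/mol; among those counted, this step lies inside that span. As to a further step of the class, take 5.5 kcal/mol off the value at M06-2X/def2-TZVP, and the result estimates its reaction energy at ωB97M-V/def2-TZVP, allowing 1.2 kcal/mol, that span's farthest reach from its median; the margin is on the shift between the two levels alone, not on how accurate either level is. On this step: -74.6 kcal/mol less 5.5 kcal/mol gives -80.1 kcal/mol; at ωB97M-V/def2-TZVP the calculation gives -80.3 kcal/mol, a gap of 0.2 kcal/mol, inside the margin.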